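`COC(=O)[C@@:9]12[C@](C)(S(C)(=O)=O)C[C@@H:3]([CH:6]=[N:1]1)[N:4]=[N:2]2`

Which bonds have to be made and broken among the labelled atoms C9, N1, N2, C3, N4 and C6? Read them from the reaction as drawn: `COC(=O)[C@@:9]12[C@](C)(S(C)(=O)=O)C[C@@H:3]([CH:6]=[N:1]1)[N:4]=[N:2]2>>COC(=O)[C:9]1=[N:1][CH:6]=[CH:3]C[C@@]1(C)S(C)(=O)=O.[N:4]#[N:2]`. As drawn, from left to right, this step is a retro-Diels-Alder loss of dinitrogen from the bicyclic adduct of an azine and an alkene.

What does the starting molecule look like? It has two bridgehead carbons, C9 and C3, joined by three bridges of two atoms each. One bridge is N1 and C6, with N1 on C9, C6 on C3 and a double bond between them. The second is N2 and N4, again with a double bond, N2 on C9 and N4 on C3. The third is all carbon: a quaternary carbon on C9 and a methylene group on C3. Any two bridges make a six-membered ring with the bridgeheads.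

What do these atoms carry beyond the ring bonds? C9 bears the methyl ester group. C3 and C6 bear one hydrogen each. N1, N2 and N4 bear nothing further. The quaternary carbon bears a methyl group and a methylsulfonyl group, and none of its bonds changes.

Now the changes. C9-N2 breaks and N4-C3 breaks: these are the two bonds that hold the nitrogen pair in the bicyclic frame. No pair of unbonded atoms becomes bonded. N2-N4 rises to a triple bond, and that pair is the dinitrogen molecule. On the bridge of N1 and C6, C6-N1 drops to a single bond, while C9-N1 and C3-C6 each rise to a double bond.

What is new in the other product? It has a single six-membered ring holding one nitrogen, N1. C9 bears the ester group on its double bond to N1, and C3 bears its hydrogen on its double bond to C6. The drawing marks a configuration at C9, C3 and the quaternary carbon in the reactant, and at the quaternary carbon alone in the product.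

In this class one molecule passes through the saddle point; level, geometries and harmonic frequencies: B3LYP-D3(BJ)/def2-SVP; an ideal gas, 298.15 K, 1 atm; barriers count from the reactant at its lowest located minimum. From electronic to Gibbs free energy a barrier adds three changes: zero-point energy, thermal enthalpy, and entropy times minus the temperature. This reaction's barrier: 8.6 kcal/mol in electronic energy, 6.1 kcal/mol in free energy; the correction is -2.5 kcal/mol. One molecule keeps its translation and nearly all its rotation: the entropy term alone comes to -1.1 kcal/mol. 214 reactions counted for the class: a median correction of -2.2 kcal/mol, four in five between -2.4 kcal/mol and -1.9 kcal/mol; here it lies under that range. A margin of 0.3 kcal/mol around the electronic barrier less 2.2 kcal/mol took in at least four in five of these reactions: keep it for a further reaction. Here: 6.4 kcal/mol with the median correction, 6.1 kcal/mol by the calculation: 0.3 kcal/mol apart, inside the margin; the margin is the longer of that range's two sides from the median, so a reaction beyond the end nearer the median can still lie inside it.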